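Bonds to account for, by label, in `C[C@H:1]1[C:3](=O)[NH:8][C@@H:9]1O>>[H]/[N:8]=[CH:9]/O.C[CH:1]=[C:3]=O`: C9-C1, N8-C3, C1-C3 and C9-N8. The steps of its class are taken from two public data sets and computed anew: those in which the same pattern of bonds between the same elements forms, breaks and changes in order.

The reactant `C[C@H:1]1[C:3](=O)[NH:8][C@@H:9]1O` is a four-membered cyclic amide, and its ring is C1, C3, N8 and C9. Going round it: C1 carries a methyl group and one hydrogen and is a stereocentre. C3 is the amide carbonyl carbon, with its oxygen outside the ring. N8 is the amide nitrogen and carries one hydrogen. C9 carries a hydroxyl group and one hydrogen, is the second stereocentre, and closes the ring through its bond to C1. That puts a nitrogen and an oxygen on the same carbon, C9.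

One molecule goes in and two come out. C9-C1 and N8-C3 break; these two ring bonds lie opposite each other and share no atom. C1-C3 rises to a double bond, and C9-N8 rises to a double bond. No hydrogen moves in this step, and the methyl group, the hydroxyl group and the carbonyl oxygen remain on the atoms that carry them in the reactant. At the saddle point the reacting atoms form a ring of four atoms.

Neither product has a ring, and neither C1 nor C9 is a stereocentre any more. One product is methylketene, `C[CH:1]=[C:3]=O`, where C3 now bears two double bonds, one to C1 and one to its oxygen. The other is `[H]/[N:8]=[CH:9]/O`, where N8 bears its hydrogen and C9 bears its hydroxyl group on either end of the new double bond.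

Both barriers are electronic energies in the gas phase, counted from the minimum at the reactant end of the path, on geometries from B3LYP-D3(BJ)/def2-SVP. The barrier of this step: 53.8 kcal/mol at B3LYP/def2-SVP; 53.9 kcal/mol at B3LYP-D3(BJ)/def2-SVP; the move, +0.1 kcal/mol. For that change the class's median is -0.5 kcal/mol over 85 steps computed alike; eight of ten lie between -0.8 kcal/mol and +0.1 kcal/mol; this step lies at the upper edge of that span. The class's median move, -0.5 kcal/mol, is small: what counts on a next step of this class computed alike is the allowance: the barrier at B3LYP/def2-SVP with the median added came within 0.6 kcal/mol of the barrier at B3LYP-D3(BJ)/def2-SVP in eight of ten or more of these steps. This step's own sum, 53.3 kcal/mol, misses its barrier at B3LYP-D3(BJ)/def2-SVP by 0.6 kcal/mol: within the allowance; with nothing added the two barriers lie 0.1 kcal/mol apart; this step is one of the 85 steps counted.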